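Take this step: `C[C@@:1]1([CH:7]=O)[CH:9]=[CH:2][CH:5]=[C:4]1c1ccncc1>>C[C:1]1=[CH:9][CH:2]=[CH:5][C@:4]1(c1ccncc1)[CH:7]=O`. On the left, C1 carries a methyl group and a formyl group, whose carbon is C7. Its ring neighbour C4 carries a pyridyl ring, and its other ring neighbour C9 carries only hydrogen. The carbon ring in the left-hand structure has five members. On the right, C4 holds both the pyridyl ring and the formyl group, and C1 keeps its methyl group.

What has to change? C7-C1 breaks and C7-C4 forms. Around the ring, C1-C9 rises to a double bond and C5-C2 rises to a double bond, while C4-C5 drops to a single bond and C2-C9 drops to a single bond.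

The step drawn here, read from left to right, is a [1,5]-sigmatropic shift of an acyl group around a cyclopentadiene ring.

So how high is the barrier? One saddle point can be quoted as several numbers, so which number do you mean? Does it move with the kind of energy? Does it move with the level of theory?

Let us fix our starting point: unless something else is named, an energy here is an electronic energy at ωB97M-V/def2-TZVP on geometries from B3LYP-D3(BJ)/def2-SVP in the gas phase, and a barrier is counted from the reactant at its lowest located minimum. On that footing the step has a 16.8 kcal/mol barrier in electronic energy above the reactant at its lowest located minimum at ωB97M-V/def2-TZVP//B3LYP-D3(BJ)/def2-SVP in the gas phase.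

Now walk from one kind of energy to the next. What does the zero-point term do? The step then shows a 15.9 kcal/mol barrier in electronic energy with zero-point energy above the reactant at its lowest located minimum at ωB97M-V/def2-TZVP//B3LYP-D3(BJ)/def2-SVP in the gas phase. Next you reach a 15.5 kcal/mol barrier in enthalpy above the reactant at its lowest located minimum at ωB97M-V/def2-TZVP//B3LYP-D3(BJ)/def2-SVP in the gas phase. And free energy? The calculation arrives at a 16.7 kcal/mol barrier in free energy (harmonic, 1 atm) above the reactant at its lowest located minimum at ωB97M-V/def2-TZVP//B3LYP-D3(BJ)/def2-SVP in the gas phase. Treat the low modes another way and you find a 16.5 kcal/mol barrier in free energy (low modes after Grimme, 1 atm) above the reactant at its lowest located minimum at ωB97M-V/def2-TZVP//B3LYP-D3(BJ)/def2-SVP in the gas phase.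

Then comes the standard state. The standard state of a free energy for dissolved species is the fixed reference concentration at which each species is taken to be present. Switch to that reference and the step has a 16.7 kcal/mol barrier in free energy (harmonic, 1 M) above the reactant at its lowest located minimum at ωB97M-V/def2-TZVP//B3LYP-D3(BJ)/def2-SVP in the gas phase. With the low modes treated the other way, you get a 16.5 kcal/mol barrier in free energy (low modes after Grimme, 1 M) above the reactant at its lowest located minimum at ωB97M-V/def2-TZVP//B3LYP-D3(BJ)/def2-SVP in the gas phase.

Now keep the geometries and vary the level of theory: the barrier in electronic energy above the reactant at its lowest located minimum in the gas phase, always with the saddle point and the minima on both sides as optimised at B3LYP-D3(BJ)/def2-SVP, comes to 16.8 kcal/mol at B3LYP-D3(BJ)/def2-SVP, 15.9 kcal/mol at M06-2X/6-311+G(d,p), 15.6 kcal/mol at M06-2X/def2-TZVP, 17.2 kcal/mol at ωB97X-D/def2-TZVP and 16.8 kcal/mol at ωB97M-V/def2-TZVP. How does each compare with the level of the geometries? First, in electronic energy in the gas phase, the change from B3LYP-D3(BJ)/def2-SVP to M06-2X/6-311+G(d,p)//B3LYP-D3(BJ)/def2-SVP moves the barrier, counted from the reactant at its lowest located minimum, by 0.9 kcal/mol, which counts as about the same. Next, in electronic energy in the gas phase, the change from B3LYP-D3(BJ)/def2-SVP to M06-2X/def2-TZVP//B3LYP-D3(BJ)/def2-SVP lowers the barrier, counted from the reactant at its lowest located minimum, by 1.2 kcal/mol. And in electronic energy in the gas phase, the change from B3LYP-D3(BJ)/def2-SVP to ωB97X-D/def2-TZVP//B3LYP-D3(BJ)/def2-SVP moves the barrier, counted from the reactant at its lowest located minimum, by 0.4 kcal/mol, which counts as about the same.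

Where does the step lead? The step carries a reaction energy in electronic energy between the minima at the two ends of the path at ωB97M-V/def2-TZVP//B3LYP-D3(BJ)/def2-SVP in the gas phase that comes to 3.7 kcal/mol. It also shows a reaction energy in electronic energy between the minima at the two ends of the path at B3LYP-D3(BJ)/def2-SVP in the gas phase that comes to 4.8 kcal/mol.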